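`C/[N:1]=[N+:9](\C)[N-:4]c1ccccc1F.C[C:8]#[CH:7]`

When I get a structure like this, I start with what hangs on each reacting atom. The three-nitrogen chain carries a methyl group on N1, a second methyl group on N9 and a fluorophenyl ring on N4, with the fluorine on the ring carbon next to the one bonded to N4. As drawn, N1 is double-bonded to N9, N9 has a formal plus charge, and N4 has a formal minus charge and a single bond to N9. The partner is propyne: C8 carries the methyl group, C7 carries the one hydrogen, and a triple bond joins them. Written out with labels, the reaction is `C/[N:1]=[N+:9](\C)[N-:4]c1ccccc1F.C[C:8]#[CH:7]>>C[N:1]1[N:9](C)[N:4](c2ccccc2F)[C:8](C)=[CH:7]1`.

Now I follow the ends. The chain has two ends, N1 and N4, and the alkyne has two ends, C7 and C8. In the product N1 is bonded to C7 and N4 is bonded to C8. So the carbon with the hydrogen ends up on the nitrogen with the methyl group, and the carbon with the methyl group ends up on the nitrogen with the aryl ring. Reading round the product gives N1, N9, N4, C8, C7: a ring of five atoms, with three nitrogens in a row and two carbons. Every ring atom keeps the group it came with. The methyl group on C8 and the fluorophenyl ring on N4 now stand on neighbouring ring atoms. The drawn product has no formal charges, and its one double bond joins C7 and C8. The aryl ring and the three methyl groups take no part in the bond changes as drawn. At the saddle point the reacting atoms form a ring of five atoms. How high is the barrier for this step?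

No structure was relaxed in a solvent: each number there rests on single points at the gas-phase geometries and is set against the gas phase; energies are electronic, at B3LYP-D3(BJ)/def2-SVP, the barrier counted from the complex of the two partners; 0.5 kcal/mol or less counts as about the same. The calculation finds a barrier of 20.4 kcal/mol in the gas phase. In acetonitrile the conductor-like model raises the barrier by 1.5 kcal/mol and SMD raises it by 1.2 kcal/mol. In toluene the conductor-like model raises the barrier by 0.8 kcal/mol and SMD raises it by 0.3 kcal/mol: the second counts as about the same as in the gas phase. N9 stands in the middle of the chain, bonded to N1 and N4 in the reactant and in the product. Acetonitrile leaves the barrier 0.7 kcal/mol above where toluene leaves it, both in the conductor-like model. By charge is meant the IAO charge. The labelled atoms are the three chain nitrogens N1, N9 and N4 and the two alkyne carbons C7 and C8: N1-C7 and N4-C8 form, N1-N9 drops to a single bond, and C7-C8 drops from a triple to a double bond. Signs aside, the labelled atoms bear 0.26 e less charge at the transition state than at the reactant end of the path. Take 100 steps computed alike whose labelled atoms bear over 0.10 e less charge, signs aside, at the transition state: acetonitrile in the conductor-like model lowers the barrier in 31 of them, leaves it about the same in 35 and raises it in 34; this step is among the 34 with the higher barrier; in SMD acetonitrile raises this step's barrier.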